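In `C1C[C:4]([CH:6]=[CH2:2])=[CH:8]C1.c1coc([CH:5]=[S:9])n1>>c1coc([C@@H:5]2[C@@H:8]3CCC[C:4]3=[CH:6][CH2:2][S:9]2)n1` the bonds to be made are C8-C5 and C2-S9. As drawn, from left to right, this step is a hetero-Diels-Alder reaction of a diene with a thiocarbonyl compound.

C8-C4 drops to a single bond. C6-C2 drops to a single bond. C5-S9 drops to a single bond. C4-C6 rises to a double bond. The diene `[CH2:2]=[CH:6][C:4]1=[CH:8]CCC1` is a cyclopentene ring with a vinyl group on C4, so its two double bonds lie in the ring and in the vinyl group, linked through C4 and C6. At its reacting ends, C8 carries one hydrogen and a ring methylene, and C2 is a methylene end; C6 carries one hydrogen. The thioaldehyde `[S:9]=[CH:5]c1ncco1` has its sulfur S9 on C5, and C5 carries one hydrogen and an oxazole ring, attached through the ring carbon that stands between oxygen and nitrogen. The product `[CH:6]1=[C:4]2CCC[C@H:8]2[C@@H:5](c2ncco2)[S:9][CH2:2]1` is one bicyclic molecule: a six-membered ring of S9, C2, C6, C4, C8 and C5, fused to a five-membered carbocycle along C8-C4. In it C2 is a methylene next to sulfur, and C5 and C8 are stereocentres as drawn, each with one hydrogen.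

Electronic energies in the gas phase are used throughout; the two levels differ in how the energy is computed, not in the structures: the geometries are those of B3LYP-D3(BJ)/def2-SVP; reaction energies are differences between the separate, relaxed molecules of the two sides. The reaction energy of this step is -39.4 kcal/mol at M06-2X/def2-TZVP, -42.5 kcal/mol at ωB97M-V/def2-TZVP, a shift of -3.1 kcal/mol. Within the class, over 160 counted steps, the shift has a median of -2.8 kcal/mol, eight of ten from -4.3 kcal/mol to -1.4 kcal/mol; this step is not among those counted; it lies inside that span. Given a further step of the class, its reaction energy at M06-2X/def2-TZVP less 2.8 kcal/mol stands for the one at ωB97M-V/def2-TZVP, with a margin of 1.5 kcal/mol, as far as that span reaches from the median; such a margin covers the move from one level to the other and says nothing of the error left at the second; the margin, 1.5 kcal/mol, is more than half of the median's 2.8 kcal/mol: the rule tells which way the reaction energy shifts rather than by how much. For this step the rule yields -39.4 kcal/mol less 2.8 kcal/mol, that is -42.2 kcal/mol; the value computed at ωB97M-V/def2-TZVP is -42.5 kcal/mol; the two values lie 0.3 kcal/mol apart, inside the margin; without the median shift the two values lie 3.1 kcal/mol apart.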